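Here is what the forecaster saw: `C=C(C)[C:4](=O)[CH2:1]C.C[C:5]#[N:9]>>C=C(C)[C:4](=O)/[N:9]=[C:5](/C)[CH2:1]C`. The forecaster thought of an insertion of the nitrile into a carbon-carbon bond.

Let me read the drawing. C4 is the carbonyl carbon. It carries the oxygen, C1 and a carbon with a methyl group and a methylene end. C1 is the methylene carbon of the ethyl group. C5 is the nitrile carbon, and it carries a methyl group. N9 is the nitrile nitrogen. Now I count the changes. C1-C5 forms. C4-N9 forms. C1-C4 breaks. C5-N9 goes from a triple bond to a double bond as drawn. That makes two bonds formed and one broken. The reacting atoms C1, C4, N9 and C5 form a ring of four atoms at the transition state. In the product, C5 bears the methyl group and the ethyl group. N9 is joined to C4, and the carbonyl keeps its oxygen.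

The forecaster pictured C1 migrating from C4 onto C5 while N9 swung in toward C4. The forecaster reasoned that nothing here would be a good leaving group. The forecaster expected the nitrile to be a poor acceptor for a migrating alkyl group. The forecaster expected the nitrogen to be only weakly nucleophilic toward the ketone carbon. The forecaster judged a four-center transfer of a saturated carbon to be orbitally awkward. The forecaster concluded with a figure for the barrier. The forecaster expected C1 to stand between its old and new partners at the transition state. It expected C1-C4 to be stretched past a normal single bond. It expected C1-C5 to be still long. The forecaster reasoned that the thermodynamics would be neither strongly downhill nor uphill. The forecaster concluded that the transition state would sit in the middle of the path.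

Now I go through the calculation item by item. Partner A is `C=C(C)[C:4](=O)[CH2:1]C`, which bears C1 and C4, and partner B is `C[C:5]#[N:9]`, which bears C5 and N9. Along the path the bonds change in one stage.

I take the breaking bond to begin with. Its path runs from a C1-C4 distance of 1.52 Å at the reactant end of the path to a C1-C4 distance of 2.08 Å at the transition state. The forecast of 2.05 Å for C1-C4 came out 0.03 Å too short, which counts as a hit.

The new bond to the nitrile carbon comes next. For scale I take a C1-C5 distance of 1.52 Å at the product end of the path, and against it stands a C1-C5 distance of 2.28 Å at the transition state. The forecast of 2.15 Å for C1-C5 came out 0.13 Å too short, which counts as a hit.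

I treat the bond to nitrogen the same way. For scale there is a C4-N9 distance of 1.39 Å at the product end of the path, and the saddle point has a C4-N9 distance of 1.77 Å at the transition state.

Lengths are done. Now the electrons. Charges are IAO charges and bond orders are Wiberg bond orders in the IAO basis, at B3LYP-D3(BJ)/def2-SVP. The saddle point carries a C1-C5 bond order of 0.24 at the transition state, a C4-N9 bond order of 0.49 and a C1-C4 bond order of 0.43. Between the nitrile atoms I read a C5-N9 bond order of 2.32.

Now I ask how far each bond has come. C1-C5 has made 24% of its change in bond order. C4-N9 has made 44% of its change in bond order. C1-C4 has made 57% of its change in bond order. On average the three forming and breaking bonds stand at 42% of their change in bond order. I also note a synchronicity of 0.79 at the transition state. The blind forecast that the transition state would be central holds: this is a central transition state.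

Charge is my next question, and I pair the atoms end against saddle. The migrating carbon shows C1 with a charge of -0.28 e at the reactant end of the path, and then C1 with a charge of -0.38 e at the transition state. The carbonyl carbon shows C4 with a charge of 0.36 e at the reactant end of the path, and then C4 with a charge of 0.41 e at the transition state. The nitrile carbon shows C5 with a charge of 0.15 e at the reactant end of the path, and then C5 with a charge of 0.24 e at the transition state. The nitrile nitrogen shows N9 with a charge of -0.24 e at the reactant end of the path, and then N9 with a charge of -0.26 e at the transition state. Between the two molecules, partner A has taken up 0.10 e of charge at the transition state, and partner B has given up 0.10 e of charge at the transition state.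

Now the energies. What follows is electronic energy at ωB97M-V/def2-TZVP on geometries from B3LYP-D3(BJ)/def2-SVP in the gas phase wherever nothing else is named, with each barrier counted from the separated molecules. I begin with the frontier orbitals. Partner A has the HOMO of partner A at -6.9 eV at B3LYP-D3(BJ)/def2-SVP and the LUMO of partner A at -1.6 eV at B3LYP-D3(BJ)/def2-SVP. Partner B has the HOMO of partner B at -9.0 eV at B3LYP-D3(BJ)/def2-SVP and the LUMO of partner B at 0.8 eV at B3LYP-D3(BJ)/def2-SVP. One crossing between them is a gap of 7.7 eV from the HOMO of partner A to the LUMO of partner B at B3LYP-D3(BJ)/def2-SVP. The other crossing is a gap of 7.5 eV from the HOMO of partner B to the LUMO of partner A at B3LYP-D3(BJ)/def2-SVP.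

Then I break the climb into its parts. The 61.2 kcal/mol of electronic energy to distort partner A, the 9.1 kcal/mol of electronic energy to distort partner B and the electronic interaction energy of 9.0 kcal/mol between them add up to the barrier of 79.3 kcal/mol in electronic energy above the separated molecules at B3LYP-D3(BJ)/def2-SVP in the gas phase.

My final figure for the climb is a barrier of 84.7 kcal/mol in electronic energy above the separated molecules at ωB97M-V/def2-TZVP//B3LYP-D3(BJ)/def2-SVP in the gas phase. The blind forecast of 58.0 kcal/mol for the barrier in electronic energy above the separated molecules at ωB97M-V/def2-TZVP//B3LYP-D3(BJ)/def2-SVP in the gas phase came out 26.7 kcal/mol too low.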